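`C[C:2]#[N+:4][S-:6].[CH:1]#[CH:7]`

The forecaster pictured the linear chain from C2 through N4 to S6 adding across the triple bond between C1 and C7. As drawn, from left to right, this step is a 1,3-dipolar cycloaddition of a nitrile sulfide to an alkyne. Partner A is `C[C:2]#[N+:4][S-:6]`, which bears C2, N4 and S6, and partner B is `[CH:1]#[CH:7]`, which bears C1 and C7. Partner A carries a methyl group on C2, a formal positive charge on N4 and a formal negative charge on S6. Partner B has one hydrogen on each of its two carbons. Two bonds form in the step, C2-C1 and S6-C7. The drawn product holds a five-membered ring in which nitrogen and sulfur are neighbours.

The forecaster reasoned that sulfur was a large atom with long bonds. For that reason S6-C7 should stand considerably longer than C2-C1 at the transition state. Partner A was thought to be a reactive molecule with a small orbital gap to partner B. The linear chain should need little distortion energy to bend. The forecaster inferred the height of the barrier from these two points. The forecaster judged that closing the ring should release a large amount of energy. Together with the long forming bonds, that should place the transition state early.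

Along the computed path, the path runs in one stage. The first question is one of geometry: how far apart do the reacting atoms stand at the saddle point? The optimised structure has a C2-C1 distance of 2.27 Å at the transition state. The forecast of 2.22 Å for C2-C1 is 0.05 Å shorter than the calculated value and counts as a hit. At the sulfur end, the saddle point has an S6-C7 distance of 2.80 Å. The forecast of 2.48 Å for S6-C7 is 0.32 Å shorter than the calculated value. For comparison, the closed ring has a C2-C1 distance of 1.44 Å at the product end of the path and an S6-C7 distance of 1.72 Å.

Energies come next, and they need a convention. Unless something else is named, an energy here is an electronic energy at ωB97X-D/def2-TZVP on geometries from B3LYP-D3(BJ)/def2-SVP in the gas phase, and a barrier is counted from the separated molecules. Between the two sides of the reaction lies a reaction energy of -86.3 kcal/mol in electronic energy between the separate, relaxed molecules of the two sides at ωB97X-D/def2-TZVP//B3LYP-D3(BJ)/def2-SVP in the gas phase. Across the two molecules, the gap from the HOMO of partner A to the LUMO of partner B at B3LYP-D3(BJ)/def2-SVP, 6.7 eV, is smaller than the gap from the HOMO of partner B to the LUMO of partner A at B3LYP-D3(BJ)/def2-SVP, 7.8 eV. What does it cost to bend the partners into their shapes at the saddle point? The electronic distortion energy of partner B at B3LYP-D3(BJ)/def2-SVP in the gas phase, 5.3 kcal/mol, is smaller than that of partner A, 12.1 kcal/mol. Against that cost stands an electronic interaction energy of -11.1 kcal/mol between the two distorted partners at the transition state at B3LYP-D3(BJ)/def2-SVP in the gas phase. The 12.1 kcal/mol of electronic energy to distort partner A, the 5.3 kcal/mol of electronic energy to distort partner B and the electronic interaction energy of -11.1 kcal/mol between them add up to the barrier of 6.3 kcal/mol in electronic energy above the separated molecules at B3LYP-D3(BJ)/def2-SVP in the gas phase. Continuum models of the medium were applied to this climb as well. Going from the gas phase to the SMD (solvation model based on density) continuum model of toluene at B3LYP-D3(BJ)/def2-SVP, in electronic energy, raises the barrier, counted from the separated molecules, by 1.8 kcal/mol. Going from the gas phase to the SMD (solvation model based on density) continuum model of acetonitrile at B3LYP-D3(BJ)/def2-SVP, in electronic energy, raises the barrier, counted from the separated molecules, by 2.7 kcal/mol. The gas-phase climb was then evaluated with several functionals. On the geometries optimised at B3LYP-D3(BJ)/def2-SVP, the saddle point's and those of the minima on both sides, the barrier in electronic energy above the separated molecules in the gas phase comes to 6.3 kcal/mol at B3LYP-D3(BJ)/def2-SVP, 8.0 kcal/mol at B3LYP-D3(BJ)/def2-TZVP, 11.5 kcal/mol at M06-2X/def2-TZVP, 6.9 kcal/mol at PBE0-D3(BJ)/def2-TZVP and 11.6 kcal/mol at ωB97X-D/def2-TZVP. The blind forecast of 11.0 kcal/mol for the barrier in electronic energy above the separated molecules at ωB97X-D/def2-TZVP//B3LYP-D3(BJ)/def2-SVP in the gas phase lies 0.6 kcal/mol under the calculated value and counts as a hit.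

The remaining questions concern bond orders and charges. By bond order is meant the Wiberg bond order in the IAO basis, by charge the IAO charge, at B3LYP-D3(BJ)/def2-SVP. For the two forming bonds, the bond order of C2-C1 at the transition state, 0.24, and that of S6-C7, 0.22, are about the same. Within the two partners, the saddle point has a bond order of 2.22 for C2-N4 at the transition state and a bond order of 2.70 for C1-C7. C2-C1 has made 19% of its change in bond order, and S6-C7 has made 17% of its change in bond order. As a pair, the two forming bonds have made 18% of their change in bond order on average. The measure of balance between them is a synchronicity of 0.95 at the transition state. Charge passes between the partners too: partner A has given up 0.05 e of charge at the transition state, and partner B has taken up 0.05 e of charge at the transition state. The sulfur atom S6 has -0.14 e on S6 at the reactant end of the path and -0.01 e on S6 at the transition state. The position of the saddle point along the path is the matter left to settle. The blind forecast that the transition state would be early holds: the transition state is early.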